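A forecaster working blind had the structures of the step, the list of changing bonds, the level and the medium, and it had no number of any calculation. The drawn step takes a ketone with a five-membered ring to two molecules: `C[C:8]1=[C:1](c2ccc(F)cc2)[CH2:5][C:2](=[O:3])[CH2:9]1>>C[C:8]([C:1](c1ccc(F)cc1)=[CH2:5])=[CH2:9].[C-:2]#[O+:3]`. The step drawn here, read from left to right, is a cheletropic loss of carbon monoxide from a cyclic ketone to a diene.

C2 carries O3 as the carbonyl group and is joined to the two ring methylenes C5 and C9. C1 bears the fluorophenyl group, C8 bears the methyl group, and C1 and C8 share the ring double bond. Across the step, C5-C2 and C9-C2 break, C5-C1 and C8-C9 rise to double bonds, C1-C8 drops to a single bond, and C2 leaves with O3 as carbon monoxide.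

The forecaster reasoned that the barrier would be paid by stretching two strong carbon-carbon single bonds. It thought that the incipient conjugation of the diene and the strengthening carbon-oxygen bond would repay part of that cost at the transition state. The forecaster judged that the methyl and fluorophenyl groups would lower the barrier only slightly because they would stand on the central carbons of the diene. The forecaster inferred a figure for the barrier from these costs. It reasoned that the two breaking bonds need not stretch equally. It mistakenly thought that the fluorophenyl group on C1 should delocalize the partial allylic character growing at C5 as C5-C2 lengthens, but that character spreads to C8, not into a group on the middle carbon of the allyl unit. On that premise, C5-C2 was expected to be the more elongated bond at the transition state, and C9-C2 should be the shorter one beside the methyl-bearing carbon. The forecaster concluded that the transition state would be central because both bonds would be stretched and neither would be gone.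

The calculation supplies what the structures leave open. Energies are given in electronic energy at B3LYP-D3(BJ)/def2-TZVP//B3LYP-D3(BJ)/def2-SVP in the gas phase, unless something else is named, and a barrier is counted from the reactant at its lowest located minimum. The step has a reaction energy in electronic energy between the separate, relaxed molecules of the two sides at B3LYP-D3(BJ)/def2-TZVP//B3LYP-D3(BJ)/def2-SVP in the gas phase that comes to 26.0 kcal/mol. How high is the pass between the two ends? The barrier in electronic energy above the reactant at its lowest located minimum in the gas phase, always with the saddle point and the minima on both sides as optimised at B3LYP-D3(BJ)/def2-SVP, comes to 56.2 kcal/mol at B3LYP-D3(BJ)/def2-SVP, 56.1 kcal/mol at B3LYP/6-31G(d), 54.4 kcal/mol at B3LYP-D3(BJ)/6-31G(d), 63.4 kcal/mol at PBE0-D3(BJ)/def2-SVP and 52.6 kcal/mol at B3LYP-D3(BJ)/def2-TZVP. The blind forecast of 47.0 kcal/mol for the barrier in electronic energy above the reactant at its lowest located minimum at B3LYP-D3(BJ)/def2-TZVP//B3LYP-D3(BJ)/def2-SVP in the gas phase was 5.6 kcal/mol too low.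

Attention turns to the two bonds at C2. These bonds begin with C5-C2 at 1.53 Å at the reactant end of the path and C9-C2 at 1.53 Å. The saddle point has a single imaginary frequency of 509i cm-1. The optimised structure there has C5-C2 at 2.08 Å at the transition state. The forecast of 2.28 Å for C5-C2 was 0.20 Å too long. On the methyl side, the same structure has C9-C2 at 2.15 Å. The forecast of 2.10 Å for C9-C2 was 0.05 Å too short, which counts as a hit. The guess that C5-C2 would be the more elongated bond does not hold: it is slightly shorter than C9-C2.

Bond orders give a second view of this saddle point. By bond order is meant the Wiberg bond order in the IAO basis, by charge the IAO charge, at B3LYP-D3(BJ)/def2-SVP. The bond order of C5-C2 at the transition state, 0.43, and that of C9-C2, 0.39, are about the same. The bonds of the forming diene show a C5-C1 bond order of 1.38 at the transition state, a C8-C9 bond order of 1.42 and a C1-C8 bond order of 1.34. The departing carbon monoxide unit has a C2-O3 bond order of 2.24. The carbonyl carbon has 0.39 e on C2 at the reactant end of the path and 0.20 e on C2 at the transition state.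

Along the path the bonds change in one stage. How far along do the two breaking bonds stand? C5-C2 has covered 56% of the way to its product bond order at the transition state, and C9-C2 has covered 60% of the way to its product bond order. The two breaking bonds have made 58% of their change in bond order on average. At the transition state, C9-C2 and C5-C2 are about equally far along. The blind forecast that the transition state would be central holds: the saddle point is central.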